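The forecaster could see the two reactants, `CC(=O)O` and `N#N`, the product `C/N=N\C(=O)O`, and the list of bonds that change. It saw no geometry of the saddle point and no energy. With labels, the step is `O=[C:7](O)[CH3:1].[N:4]#[N:2]>>O=[C:7](O)/[N:4]=[N:2]\[CH3:1]`.

The drawings themselves say this much. In the reactants the methyl carbon C1 is bonded to the carboxyl carbon C7, and the two nitrogen atoms share a triple bond. In the product the nitrogen pair sits between the two carbons. C1-C7 breaks, C1-N2 forms and C7-N4 forms. The triple bond N4-N2 drops to a double bond. The four reacting atoms make a ring of four at the saddle point.

From there the forecaster reasoned toward a height. It argued that the nitrogen molecule would be an unwilling partner, that its triple bond would be very strong and that its lone pairs would be poor at attacking carbon. The forecaster thought that the bond between the two carbons would offer nothing to help, being unpolarised. It reasoned that the methyl group would have to shift with its electron pair onto a nearly inert nitrogen. The carboxyl group was expected to give only slight help. The forecaster concluded that the barrier should be very high.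

On the look of the transition state, the forecaster argued from a count of bonds. It reasoned that the product would be poorer in bonding than the reactants, so the step should cost a great deal of energy. The forecaster inferred that the transition state would be late. It expected the bond between the two carbons to be stretched to the point of being largely broken, and it expected the new bond from the methyl carbon to nitrogen to be substantially made.

Now the geometry from the calculation. The four-membered ring at the saddle point shows 2.18 Å for C1-N2 and 1.67 Å for C7-N4 and 2.15 Å for C1-C7 at the transition state. To put a figure on how much bonding is in each of these contacts a definition is needed: by bond order is meant the Wiberg bond order in the IAO basis, by charge the IAO charge, at B3LYP-D3(BJ)/def2-SVP on the data set's geometries. On these terms the saddle point has C1-N2 with a bond order of 0.36 at the transition state, C7-N4 with a bond order of 0.55 and C1-C7 with a bond order of 0.36. The nitrogen pair appears as N4-N2 with a bond order of 2.35. On the share of its change that each bond shows: C1-N2 stands at 35% of its change in bond order, and C7-N4 stands at 52% of its change in bond order. For the breaking bond, C1-C7 stands at 64% of its change in bond order. Over the set, on average the three forming and breaking bonds stand at 50% of their change in bond order. The two carbons carry a charge of -0.55 e on C1 and a charge of 0.58 e on C7.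

The energies need their convention: what follows is electronic energy at B3LYP-D3/TZVP in the gas phase wherever nothing else is named, with each barrier counted from the separate reactants, each as the data set optimised it on its own. The saddle point and the energies, at B3LYP-D3/TZVP, come from the RGD1 data set, which assigned the saddle point to this reaction with a trained classifier and reports no path followed from it at a DFT level; ours, on the data set's geometries, are the bond orders and charges, at B3LYP-D3(BJ)/def2-SVP. For the insertion the calculation gives a barrier of 128.7 kcal/mol in electronic energy at B3LYP-D3/TZVP in the gas phase (above the separate reactants, each as the data set optimised it on its own). For the balance between the two sides it gives a reaction energy in electronic energy at B3LYP-D3/TZVP in the gas phase (between the molecules of the two sides, each as the data set optimised it on its own) that comes to 59.0 kcal/mol. For the way back, with the nitrogen molecule leaving the product, it gives a reverse barrier of 69.7 kcal/mol in electronic energy at B3LYP-D3/TZVP in the gas phase (above the product as the data set optimised it on its own).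

That leaves the four items, one at a time. On the height: the blind forecast of 78.0 kcal/mol for the barrier in electronic energy at B3LYP-D3/TZVP in the gas phase (above the separate reactants, each as the data set optimised it on its own) lies 50.7 kcal/mol under the calculated value. On the character of the saddle point: the blind forecast that the transition state would be late does not hold: this is a central transition state. On the bond from the methyl carbon to nitrogen: the blind forecast of 1.85 Å for C1-N2 at the transition state is 0.33 Å shorter than the calculated value. On the bond between the two carbons: the forecast of 2.15 Å for C1-C7 is exactly the calculated value and counts as a hit.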